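Student: What happens, bond by bond, in this reaction, `O=C1CC[N+:3](=[CH2:8])[N-:1]1.Clc1cccc(C[C:7]#[CH:6])c1>>O=C1CC[N:3]2[CH2:8][C:7](Cc3cccc(Cl)c3)=[CH:6][N:1]12`, and how high is the barrier?

Tutor: Let us take it patiently and begin with the bonds. Two bonds form: C8-C7 and N1-C6. C8-N3 drops to a single bond, and C7-C6 goes from the triple bond drawn on the left to the double bond drawn on the right.

Now read the left side atom by atom. The molecule with the charges holds a five-membered ring with two neighbouring nitrogens, two methylene groups and a carbonyl group. N3 carries the formal positive charge and is doubly bonded to the methylene end C8, which stands outside the ring. N1 carries the formal negative charge and is bonded to the carbonyl carbon. The other molecule is a terminal alkyne: C6 carries the hydrogen, and C7 carries a methylene group that leads to a benzene ring with a chlorine on it.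

On the right, the product holds two five-membered rings that share a nitrogen-nitrogen bond, and the formal charges are gone. In the new ring, C8 stands between N3 and C7. C6 is bonded to N1 and keeps its hydrogen, and C7 keeps the side chain with the chlorinated ring.

The step drawn here, read from left to right, is a 1,3-dipolar cycloaddition of an azomethine imine to an alkyne.

Here the level is B3LYP-D3(BJ)/def2-SVP in the gas phase, energies are told in electronic energy and a barrier is measured from the complex of the two partners, save where something else is named. The bond orders are of Wiberg's kind, in the IAO basis.

Look at the two pairs of atoms that have to bond, C8 with C7 and N1 with C6. 4% of the way along the stretch of the path in which the bonds change, the electronic energy at B3LYP-D3(BJ)/def2-SVP in the gas phase lies 9.1 kcal/mol above the complex of the two partners; C8-C7 measures 2.68 Å (bond order 0.06), N1-C6 measures 2.53 Å (0.07).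

Where does the transition state lie? 38% of the stretch of the path in which the bonds change lies before the transition state.

How high does it stand? The calculation gives a 16.9 kcal/mol barrier at B3LYP-D3(BJ)/def2-SVP in the gas phase, in electronic energy, above the complex of the two partners. Beside it stands a 19.0 kcal/mol barrier at ωB97M-V/def2-TZVP//B3LYP-D3(BJ)/def2-SVP in the gas phase, in electronic energy, above the complex of the two partners.

How far have the forming bonds come there? At the transition state the two forming bonds stand, on average, at 30% of their change in bond order; under 40% counts as early and over 60% as late, so it is early; the per cent of the stretch measures something else, the place on the way. Along the path the bonds change in one stage.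

Now look once more at C8-C7 and N1-C6, the two bonds being made. 49% of the way along the stretch of the path in which the bonds change, the electronic energy at B3LYP-D3(BJ)/def2-SVP in the gas phase lies 14.7 kcal/mol above the complex of the two partners; C8-C7 measures 2.04 Å (bond order 0.52), N1-C6 measures 2.11 Å (0.43). The path goes on beyond the point at 49% of that stretch: the energy there is still 64.6 kcal/mol above the minimum at the product end of the path. The step has a reaction energy of -49.9 kcal/mol at B3LYP-D3(BJ)/def2-SVP in the gas phase, in electronic energy, between the minima at the two ends of the path.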